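The forecaster's first thought on seeing `CC1=NC(=O)NC1C` and `CC1NC1(C)N=C=O` was a ring contraction. I retrace that thought before I look at any number.

I read the structures myself. The labelled reaction is `CC1[C:4](C)=[N:7][C:6](=O)[NH:2]1>>CC1[C:4](C)([N:7]=[C:6]=O)[NH:2]1`. The reactant is a ring of five atoms. N2 carries a hydrogen and is bonded to the carbonyl carbon C6. C6 is bonded to N7. N7 is doubly bonded to C4, and C4 carries a methyl group. In the product N2 sits in a ring of three atoms that contains C4. The isocyanate group hangs from C4 through N7. So two bonds must change as drawn. N2-C4 forms. N2-C6 breaks. The reacting atoms N2, C4, N7 and C6 make a ring of four atoms at the saddle point.

Now the forecaster's chain. The forecaster pictured N2 migrating from C6 to C4. The forecaster reasoned that the reactant ring is comfortable, with the lone pair of N2 spread into the carbonyl group. The forecaster thought the product would be costly to make, with its three-membered ring and its cumulated isocyanate. From that it expected a late transition state. A late saddle point should show the new bond N2-C4 largely made. The old bond N2-C6 should by then be stretched a good way. The forecaster argued that overlap in the four-atom arrangement would be reasonable, but that the energetic cost of the product would push the barrier up. The forecaster concluded with a definite barrier, a position along the path and two lengths.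

I commit to that as the expectation. Now the calculation.

Geometry comes before energy. The calculation gives N2-C4 at 1.74 Å and N2-C6 at 1.61 Å at the transition state. For reference, the ends of the path show N2-C6 at 1.38 Å at the reactant end of the path and N2-C4 at 1.46 Å at the product end of the path. The saddle point has a single imaginary frequency of 560i cm-1. As for the course of the path, the path has a single stage.

Next I ask how much bonding stands at that point. A convention is needed: bond orders are Wiberg bond orders in the IAO basis and charges are IAO charges, at B3LYP-D3(BJ)/def2-SVP. The calculation gives a bond order of 0.56 for N2-C4 at the transition state and a bond order of 0.70 for N2-C6. The other two bonds of the four-atom ring show a bond order of 1.16 for C4-N7 and a bond order of 1.38 for C6-N7. In terms of progress, N2-C4 has covered 58% of the way to its product bond order, and N2-C6 has covered 39% of the way to its product bond order. On average the two forming and breaking bonds stand at 49% of their change in bond order.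

Now the height. One more convention: energies are given in electronic energy at ωB97M-V/def2-TZVP//B3LYP-D3(BJ)/def2-SVP in the gas phase, unless something else is named, and a barrier is counted from the minimum at the reactant end of the path. The calculation gives a barrier of 66.2 kcal/mol in electronic energy above the minimum at the reactant end of the path at ωB97M-V/def2-TZVP//B3LYP-D3(BJ)/def2-SVP in the gas phase. For the whole step it gives a reaction energy of 31.0 kcal/mol in electronic energy between the minima at the two ends of the path at ωB97M-V/def2-TZVP//B3LYP-D3(BJ)/def2-SVP in the gas phase.

I go through the items one at a time. On the barrier: the blind forecast of 52.0 kcal/mol for the barrier in electronic energy above the minimum at the reactant end of the path at ωB97M-V/def2-TZVP//B3LYP-D3(BJ)/def2-SVP in the gas phase came out 14.2 kcal/mol too low. On the position of the saddle point: the blind forecast that the transition state would be late does not hold: the saddle point is central. On the forming bond: the blind forecast of 1.75 Å for N2-C4 at the transition state came out 0.01 Å too long, which counts as a hit. On the breaking bond: the forecast of 1.95 Å for N2-C6 came out 0.34 Å too long.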